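Trust nothing yet, not even the drawing; read it atom by atom. At the reactant end of the path there are two separate molecules, with no bond between them. One is `C/[N+:7]([O-:9])=[CH:5]/c1ccc(F)cc1`: N7 carries a methyl group, a formal positive charge and O9, which has the formal negative charge, and N7 is joined by a double bond to C5, which carries the fluorinated benzene ring. The other is `C[C:3]#[C:2]C(F)(F)F`: C3 and C2 share a triple bond, C3 carries a methyl group and C2 the trifluoromethyl group. What do the two become? The whole change as drawn is `C/[N+:7]([O-:9])=[CH:5]/c1ccc(F)cc1.C[C:3]#[C:2]C(F)(F)F>>C[N:7]1[O:9][C:2](C(F)(F)F)=[C:3](C)[C@@H:5]1c1ccc(F)cc1`.

As drawn, from left to right, this step is a 1,3-dipolar cycloaddition of a nitrone to an alkyne.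

Now count what must happen. Two bonds form, C5-C3 and O9-C2, and they close a ring of five atoms: N7, O9, C2, C3 and C5. C5-N7 drops to a single bond. C3-C2 stands as a double bond in the drawn product, and N7-O9 is drawn single on both sides. All of that is a reading of a drawing; energies and bond orders have to come from the calculation. Two conventions apply to them. Unless something else is named, an energy here is an electronic energy at B3LYP-D3(BJ)/def2-SVP in the gas phase and a barrier is counted from the complex of the two partners. Also, bond orders are Wiberg bond orders in the IAO basis and charges are IAO charges.

Take C5 and C3, and then O9 and C2, the atom pairs that must end up bonded. How far apart do they stand on the way up? Once 24% of the stretch of the path in which the bonds change lies behind, the electronic energy at B3LYP-D3(BJ)/def2-SVP in the gas phase has come to 13.8 kcal/mol above the complex of the two partners; C5-C3 measures 2.52 Å (bond order 0.12), O9-C2 measures 2.22 Å (0.15).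

A saddle point is only a claim until it is placed on the path. Where does the transition state lie? 46% of the stretch of the path in which the bonds change lies before the transition state. How high is that saddle point? The climb to it comes out as a 17.8 kcal/mol barrier above the complex of the two partners, in electronic energy at B3LYP-D3(BJ)/def2-SVP in the gas phase. A second opinion comes as a 19.3 kcal/mol barrier above the complex of the two partners, in electronic energy at ωB97M-V/def2-TZVP//B3LYP-D3(BJ)/def2-SVP in the gas phase. Is this transition state early or late? At the transition state the two forming bonds stand, on average, at 34% of their change in bond order; under 40% counts as early and over 60% as late, so it is early; the per cent of the stretch measures something else, the place on the way. The path has a single stage.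

Back to the atoms of the new ring, C5 and C3, O9 and C2. What do these two contacts measure past the saddle point? Once 96% of the stretch of the path in which the bonds change lies behind, the electronic energy at B3LYP-D3(BJ)/def2-SVP in the gas phase has come to 19.3 kcal/mol below the complex of the two partners; C5-C3 measures 1.62 Å (bond order 0.91), O9-C2 measures 1.46 Å (0.95). One caution: at 96% of that stretch the path is not yet at its end: the energy there lies 14.9 kcal/mol above the minimum at the product end of the path. The step as a whole comes out with a -34.2 kcal/mol reaction energy between the minima at the two ends of the path, in electronic energy at B3LYP-D3(BJ)/def2-SVP in the gas phase.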